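`C[C:9](=O)[O:2]/[C:3](C)=[C:8](/c1ccco1)[C:6](C(F)(F)F)=[O:5]`

I look at the groups first. C3 carries a methyl group and O2, and O2 carries the acetyl carbon C9. C3 is double-bonded to C8. C8 bears a furan ring and links to C6. C6 carries a trifluoromethyl group and a carbonyl oxygen, O5.

I write the step down: `C[C:9](=O)[O:2]/[C:3](C)=[C:8](/c1ccco1)[C:6](C(F)(F)F)=[O:5]>>C[C:9](=O)[O:5]/[C:6](C(F)(F)F)=[C:8](/c1ccco1)[C:3](C)=[O:2]`.

O5-C9 forms. O2-C9 breaks. C3-O2 rises to a double bond. C6-C8 rises to a double bond. O5-C6 drops to a single bond. C8-C3 drops to a single bond.

The step drawn here, read from left to right, is a 1,5-shift of an acyl group between the two oxygens of an enol ester of a 1,3-dicarbonyl compound.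

How high should this climb be? The forecaster pictured C9 shared between both oxygens in a cyclic transition state. It expected a pyramidal C9 to cost bending and conjugation. The forecaster judged O5 a weak nucleophile because it belongs to a trifluoromethyl ketone. It reasoned that O2 should leave as a well stabilised enolate-like fragment. The forecaster reasoned from these points and the favourable cyclic geometry to a figure for the barrier.

And the two ends? The forecaster reasoned that a trifluoromethyl carbonyl should gain more from becoming an enol ester than a methyl ketone. It thought the freed methyl ketone should gain more conjugation with the enone. The forecaster concluded that the product should lie below the reactant.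

Now I commit to numbers. Energies are given in electronic energy at ωB97M-V/def2-TZVP//B3LYP-D3(BJ)/def2-SVP in the gas phase, unless something else is named, and a barrier is counted from the reactant at its lowest located minimum.

I start from the bare saddle point. The calculation finds a barrier of 14.2 kcal/mol in electronic energy above the reactant at its lowest located minimum at ωB97M-V/def2-TZVP//B3LYP-D3(BJ)/def2-SVP in the gas phase. The blind forecast of 27.0 kcal/mol for the barrier in electronic energy above the reactant at its lowest located minimum at ωB97M-V/def2-TZVP//B3LYP-D3(BJ)/def2-SVP in the gas phase came out 12.8 kcal/mol too high.

Zero-point energy is my next term. With it I write a barrier of 13.7 kcal/mol in electronic energy with zero-point energy above the reactant at its lowest located minimum at ωB97M-V/def2-TZVP//B3LYP-D3(BJ)/def2-SVP in the gas phase. Going from electronic energy to electronic energy with zero-point energy at B3LYP-D3(BJ)/def2-SVP in the gas phase moves the barrier, counted from the reactant at its lowest located minimum, by 0.5 kcal/mol, which counts as about the same.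

The enthalpy of activation is the heat content of the saddle point minus that of the reactant, with vibrational energy and the pressure-volume term included. Here that is a barrier of 13.2 kcal/mol in enthalpy above the reactant at its lowest located minimum at ωB97M-V/def2-TZVP//B3LYP-D3(BJ)/def2-SVP in the gas phase.

The harmonic treatment gives a barrier of 15.3 kcal/mol in free energy (harmonic, 1 atm) above the reactant at its lowest located minimum at ωB97M-V/def2-TZVP//B3LYP-D3(BJ)/def2-SVP in the gas phase. Going from electronic energy to free energy (harmonic, 1 atm) at B3LYP-D3(BJ)/def2-SVP in the gas phase raises the barrier, counted from the reactant at its lowest located minimum, by 1.1 kcal/mol.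

Now the low modes. Treated after Grimme, they give a barrier of 14.7 kcal/mol in free energy (low modes after Grimme, 1 atm) above the reactant at its lowest located minimum at ωB97M-V/def2-TZVP//B3LYP-D3(BJ)/def2-SVP in the gas phase. Going from electronic energy to free energy (low modes after Grimme, 1 atm) at B3LYP-D3(BJ)/def2-SVP in the gas phase moves the barrier, counted from the reactant at its lowest located minimum, by 0.5 kcal/mol, which counts as about the same.

Then the standard state. The harmonic count stands at a barrier of 15.3 kcal/mol in free energy (harmonic, 1 M) above the reactant at its lowest located minimum at ωB97M-V/def2-TZVP//B3LYP-D3(BJ)/def2-SVP in the gas phase. The Grimme count stands at a barrier of 14.7 kcal/mol in free energy (low modes after Grimme, 1 M) above the reactant at its lowest located minimum at ωB97M-V/def2-TZVP//B3LYP-D3(BJ)/def2-SVP in the gas phase.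

Where does the count start? The minimum at the reactant end of the path is a starting point of its own. From there I get a barrier of 14.2 kcal/mol in electronic energy above the minimum at the reactant end of the path at ωB97M-V/def2-TZVP//B3LYP-D3(BJ)/def2-SVP in the gas phase.

Now I follow the step to its end. The path ends with a 0.5 kcal/mol reaction energy in electronic energy between the minima at the two ends of the path at ωB97M-V/def2-TZVP//B3LYP-D3(BJ)/def2-SVP in the gas phase. I also note a 0.5 kcal/mol reaction energy in electronic energy between the separate, relaxed molecules of the two sides at ωB97M-V/def2-TZVP//B3LYP-D3(BJ)/def2-SVP in the gas phase. A second level gives a 0.2 kcal/mol reaction energy in electronic energy between the minima at the two ends of the path at B3LYP-D3(BJ)/def2-SVP in the gas phase. The blind forecast of -4.0 kcal/mol for the reaction energy in electronic energy between the separate, relaxed molecules of the two sides at ωB97M-V/def2-TZVP//B3LYP-D3(BJ)/def2-SVP in the gas phase came out 4.5 kcal/mol too low.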